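`C[C:8]#[N+:2][CH-:1]/[C:9](C)=[C:3](/c1ccc(Br)cc1)[CH3:7]`

Start with what sits around the two reacting carbons in the drawing. C8 is the carbon of the triple bond to the positively charged nitrogen N2, and it carries a methyl group. C7 is itself a methyl carbon on C3, and C3 also bears a para-bromophenyl ring. The reaction as drawn is `C[C:8]#[N+:2][CH-:1]/[C:9](C)=[C:3](/c1ccc(Br)cc1)[CH3:7]>>C/[CH:8]=[N:2]/[CH:1]=[C:9](/C)[C:3](c1ccc(Br)cc1)=[CH2:7]`. As drawn, from left to right, this step is a [1,6] shift of hydrogen from a methyl group, cis to the dipole on the far carbon of the vinyl group, to the nitrile carbon of a C-vinyl nitrile ylide, giving a 2-azatriene.

On the left stands a single molecule, neutral overall, with two formal charges in it: plus on N2, minus on C1. The atoms that link the two reacting carbons make a chain, C7, C3, C9, C1, N2, C8, six atoms long, with C7 and C8 at its ends. On the right stands a single open-chain molecule with no formal charge, in which three double bonds alternate with single bonds along that same chain.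

The new bond is H7-C8, and C8, which has no hydrogen on the left, has one on the right. H7-C7 breaks, and C7 goes from a methyl carbon to a methylene end with two hydrogens. C7-C3 rises to a double bond. C3-C9 drops to a single bond. C9-C1 rises to a double bond. The triple bond between C8 and the nitrogen is drawn as a double bond on the right.

In this class one molecule becomes another; both reaction energies are taken between the reactant and the product, each at its lowest located minimum, the reactant side's energy being taken off the product side's; the geometries, the harmonic frequencies and the energies all come from one level, B3LYP-D3(BJ)/def2-SVP in the gas phase; each species counts as an ideal gas at 1 atm, 298.15 K; what is called the entropy term is minus the temperature times the change of entropy: plus where entropy is lost, minus where it is gained. This step has an electronic reaction energy of -21.5 kcal/mol; in free energy it stands at -20.5 kcal/mol: a correction of +1.0 kcal/mol. By itself the entropy term is +0.9 kcal/mol: no molecule is gained or lost, so almost none of the free motion becomes vibration, or vibration free motion; the remaining +0.1 kcal/mol of the correction comes from zero-point energy and thermal enthalpy. Over 17,607 computed steps of every class in which one molecule becomes another (up to 26 non-hydrogen atoms), the corrections have +0.1 kcal/mol as their median, and four in five of them lie from -1.6 kcal/mol to +3.1 kcal/mol; for any such step of a class not counted here the rule by the count of molecules lets the electronic reaction energy stand as the estimate; margin 3.0 kcal/mol. Counting this class alone, 166 steps give a median correction of +2.2 kcal/mol, four in five between +1.3 kcal/mol and +3.2 kcal/mol; this step lies under that range. To estimate the reaction energy in free energy of a further step of this class, add 2.2 kcal/mol to its electronic reaction energy and allow a margin of 1.0 kcal/mol, and at least four in five of the counted corrections lie that near the median; the two margins come from how far the corrections scatter; the error of the level itself is in neither. On this step the rule by the count of molecules adds nothing: -21.5 kcal/mol against -20.5 kcal/mol computed, 1.0 kcal/mol apart, inside the count's margin of 3.0 kcal/mol. With the class's median instead, -21.5 kcal/mol plus 2.2 kcal/mol makes -19.3 kcal/mol, 1.2 kcal/mol away from the computed -20.5 kcal/mol, outside the class's margin of 1.0 kcal/mol; on this step the rule by the count of molecules is the closer of the two.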